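`C[C:8]1(C)[CH:4]=[CH:6][C:1](C2CCC2)=[CH:5][S:7]1`

Two methyl groups sit on C8, the saturated ring carbon, and a cyclobutyl group sits on C1; C4, C5 and C6 each bear one hydrogen, and S7 bears no group at all. The reaction as drawn is `C[C:8]1(C)[CH:4]=[CH:6][C:1](C2CCC2)=[CH:5][S:7]1>>C[C:8](C)=[CH:4]/[CH:6]=[C:1](/C1CCC1)[CH:5]=[S:7]`.

The step drawn here, read from left to right, is a six-electron ring opening of a 2H-thiopyran, in which the bond from sulfur to the saturated ring carbon breaks, to an open-chain thiocarbonyl compound with a cis middle double bond.

What is the reactant? It is a ring of six atoms, running S7, C8, C4, C6, C1, C5 and back to S7, with C4-C6 and C1-C5 drawn as its two double bonds. S7 links C8 to C5 through two single bonds.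

Which bonds change between the two ends? S7-C8 breaks, and the ring opens there. C4-C6 drops to a single bond, and C1-C5 drops to a single bond. C8-C4 rises to a double bond, C6-C1 rises to a double bond, and S7-C5 rises to a double bond.

What is new in the product? It is an open chain whose ends are C8, now an alkene carbon bearing the two methyl groups, and S7, now a terminal sulfur bonded to C5 alone.

Counted from the reactant at its lowest located minimum: electronic energies, gas phase, geometries from B3LYP-D3(BJ)/def2-SVP throughout. Between B3LYP-D3(BJ)/def2-SVP and B3LYP-D3(BJ)/def2-TZVP this step's barrier moves by +0.3 kcal/mol: from 24.5 kcal/mol to 24.8 kcal/mol. In its class 290 steps are computed alike, median move +0.3 kcal/mol; the middle eight tenths reach from +0.1 kcal/mol to +0.7 kcal/mol: this step lies inside that span. At +0.3 kcal/mol the class's median move adds little, so the allowance matters most; on a next step computed alike the B3LYP-D3(BJ)/def2-SVP barrier and the class's median together estimate the barrier that B3LYP-D3(BJ)/def2-TZVP would give, allowance 0.4 kcal/mol: in the class itself that held for eight of ten or more of the steps. The bare distance between this step's two barriers is 0.3 kcal/mol; the class's median added gives a sum of 24.8 kcal/mol, 0.0 kcal/mol away: within the allowance. This step is itself among the 290 steps counted. B3LYP-D3(BJ)/def2-TZVP puts this step's barrier too low: on the same geometries ωB97M-V/def2-TZVP gives 32.7 kcal/mol.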